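How high is the barrier when this ketene closes its ring, and how much does the answer depend on the calculation?

Begin with the groups in the drawing, `CCO[C:3](/[CH:6]=[CH:7]\[CH:4]=[CH:2]\C)=[C:5]=O>>CCO[C:3]1=[CH:6][CH:7]=[CH:4][C@H:2](C)[C:5]1=O`: an ethoxy group sits on C3, the neighbour of C5, and a methyl group sits on C2 at the other end of the chain.

The step drawn here, read from left to right, is a six-electron ring closure of a dienylketene to a cyclohexa-2,4-dienone.

In the reactant, C5 is the central carbon of the ketene, double-bonded to C3 and to its oxygen. From C3 the chain runs through C6, C7 and C4 to C2, with double bonds at C6-C7 and C4-C2 and a single bond at C7-C4. The one bond that forms is C5-C2, which links the central ketene carbon to the end of the chain. C5-C3 drops to a single bond, C6-C7 drops to a single bond and C4-C2 drops to a single bond. C3-C6 rises to a double bond and C7-C4 rises to a double bond. The new ring in `CCO[C:3]1=[CH:6][CH:7]=[CH:4][C@H:2](C)[C:5]1=O` has six carbons: C5 is now a ketone carbon, and C2 is a stereocentre bearing its methyl group and one hydrogen.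

Both barriers are electronic energies in the gas phase, counted from the reactant at its lowest located minimum, on geometries from B3LYP-D3(BJ)/def2-SVP. The barrier of this step: 3.9 kcal/mol at B3LYP-D3(BJ)/def2-SVP; 5.0 kcal/mol at B3LYP-D3(BJ)/def2-TZVP; the move, +1.1 kcal/mol. The 115 steps of its class computed alike show +1.3 kcal/mol in the median for that change, eight of ten between +0.9 kcal/mol and +1.8 kcal/mol: this step lies inside that span. The barrier at B3LYP-D3(BJ)/def2-TZVP of a next step computed alike is estimated by its barrier at B3LYP-D3(BJ)/def2-SVP with the class's median added, give or take 0.5 kcal/mol: it held in eight of ten or more of these steps. For this step the sum of 3.9 kcal/mol and the median is 5.2 kcal/mol; the barrier at B3LYP-D3(BJ)/def2-TZVP is 5.0 kcal/mol, 0.2 kcal/mol away, within the allowance; without the median the distance is 1.1 kcal/mol. This step belongs to the 115 steps counted.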